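The forecaster could see the structures, the bonds that change, the level, the medium and the question; it could see no number of the calculation. Here is the step as drawn: `C[C:1]#[N+:3][CH2-:6].CS[C:5](C)=[CH2:8]>>CS[C@@:5]1(C)[CH2:6][N:3]=[C:1](C)[CH2:8]1`. The step drawn here, read from left to right, is a 1,3-dipolar cycloaddition of a nitrile ylide to an alkene. Partner A is `[CH2-:6][N+:3]#[C:1]C`, which bears C1, N3 and C6, and partner B is `[CH2:8]=[C:5](C)SC`, which bears C5 and C8. Two bonds must form, C1-C8 and C6-C5, and C8-C5 drops to a single bond while C1-N3 drops from a triple to a double bond. C5 bears a methyl group and a methylthio group, while C8 is a bare methylene end. The product holds a five-membered ring.

What can be reasoned from the drawing alone? The forecaster reasoned that the sulfur lone pair pushes density onto C8. C8 should therefore attack the nitrile carbon C1, and C1-C8 should be the shorter forming bond at the transition state. C6 would have to approach a carbon that carries two groups, and C6-C5 should stay long. The forecaster judged both partners to be nucleophilic, and it reasoned that this mediocre frontier match should raise the barrier. It also reasoned that the high reactivity of nitrile ylides should keep that barrier from climbing out of reach. The forecaster expected a strongly exothermic step, and it concluded that the transition state should be early.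

Each of these claims needs its own test, and the test comes with the structure itself. Is there a genuine saddle point to speak of? The optimised structure has a single imaginary frequency of 295i cm-1. How many stages does the path have? The path runs in one stage. What moves in that mode? Of the stretching of the two forming bonds in the imaginary mode, C1-C8 makes up 40%.

Next come the distances, one bond at a time. The computed structure places a C1-C8 distance of 2.38 Å at the transition state; the forecast of 2.20 Å for C1-C8 turned out 0.18 Å too short. For the second forming bond, the same structure has a C6-C5 distance of 2.58 Å, and the forecast of 2.60 Å for C6-C5 turned out 0.02 Å too long, which counts as a hit. C1-C8 at the transition state, 2.38 Å, is shorter than C6-C5, 2.58 Å. The finished ring has a C1-C8 distance of 1.52 Å at the product end of the path and a C6-C5 distance of 1.56 Å.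

Distances alone leave open how much bonding exists at those separations, and for that a second measure is needed. By bond order is meant the Wiberg bond order in the IAO basis, by charge the IAO charge, at B3LYP-D3(BJ)/def2-SVP. The saddle point carries C1-C8 with a bond order of 0.25 at the transition state and C6-C5 with a bond order of 0.20. Inside the partners it has C8-C5 with a bond order of 1.67 and C6-N3 with a bond order of 1.45. How far along is each forming bond? C1-C8 stands at 25% of its change in bond order, and C6-C5 stands at 21% of its change in bond order. C1-C8 and C6-C5 are about equally far along at the transition state, with a synchronicity of 0.91 at the transition state. On average the two forming bonds stand at 23% of their change in bond order at the transition state. The blind forecast that the transition state would be early holds: this is an early transition state.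

How much charge has crossed between the partners by then? Partner A has given up 0.15 e of charge at the transition state, and partner B has taken up 0.15 e of charge at the transition state.

Only now does the question of energy arise, and its terms have to be fixed first. Unless something else is named, an energy here is an electronic energy at ωB97M-V/def2-TZVP on geometries from B3LYP-D3(BJ)/def2-SVP in the gas phase and a barrier is counted from the complex of the two partners. What does it cost to bend each partner into its shape at the saddle point? The electronic distortion energy of partner A at B3LYP-D3(BJ)/def2-SVP in the gas phase, 9.5 kcal/mol, is larger than that of partner B, 6.4 kcal/mol. Set against that cost stands an electronic interaction energy of -12.3 kcal/mol between the two distorted partners at the transition state at B3LYP-D3(BJ)/def2-SVP in the gas phase. What does the whole step release? Between its two ends the calculation has a -70.9 kcal/mol reaction energy in electronic energy between the minima at the two ends of the path at ωB97M-V/def2-TZVP//B3LYP-D3(BJ)/def2-SVP in the gas phase.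

That leaves the height of the climb, which has two answers depending on the starting point and the level. The first is a 3.5 kcal/mol barrier in electronic energy above the separated molecules at B3LYP-D3(BJ)/def2-SVP in the gas phase. The second is a 12.7 kcal/mol barrier in electronic energy above the complex of the two partners at ωB97M-V/def2-TZVP//B3LYP-D3(BJ)/def2-SVP in the gas phase, and the blind forecast of 10.0 kcal/mol for the barrier in electronic energy above the complex of the two partners at ωB97M-V/def2-TZVP//B3LYP-D3(BJ)/def2-SVP in the gas phase turned out 2.7 kcal/mol too low.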